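`C[S@:6](=[O:9])[C@@:2](C)(Cc1c(F)c(F)c(F)c(F)c1F)[CH3:5]`

The sulfur S6 of `C[S@:6](=[O:9])[C@@:2](C)(Cc1c(F)c(F)c(F)c(F)c1F)[CH3:5]` carries a methyl group and the oxygen O9, and its third neighbour is C2. Beside S6, C2 bears a methyl group, a methylene group that links it to a six-membered aromatic ring with fluorine on all five of the ring's remaining carbons, and C5, a second methyl carbon, which holds H5 among its three hydrogens. In this molecule O9 and C5 are linked through S6 and C2. The step as drawn is `C[S@:6](=[O:9])[C@@:2](C)(Cc1c(F)c(F)c(F)c(F)c1F)[CH3:5]>>C[S:6][OH:9].C[C:2](Cc1c(F)c(F)c(F)c(F)c1F)=[CH2:5]`.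

The step drawn here, read from left to right, is a sulfoxide syn elimination.

The product side holds two separate molecules. One is `C[S:6][OH:9]`, a sulfenic acid, in which S6 holds the methyl group and O9, and O9 holds the former H5. The other is `[CH2:5]=[C:2](C)Cc1c(F)c(F)c(F)c(F)c1F`, an alkene whose two doubly bonded carbons are C2 and C5. In this alkene C5 is a methylene end with two hydrogens, and C2 holds the methyl group and the methylene link to the fluorinated ring. The new bond between separate atoms is H5-O9. The bond H5-C5 is gone, and H5 passes from C5 to O9. The bond C2-S6 is also gone, which parts the sulfur fragment from the carbon skeleton. Between the two carbons that lose these partners, C5-C2 rises to a double bond, while in the sulfur fragment S6-O9 drops to a single bond.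

Each reaction energy is taken between the separate, relaxed molecules of the two sides; both levels are run on one set of geometries, from B3LYP-D3(BJ)/def2-SVP; electronic energies in the gas phase are used throughout. This step's reaction energy reads 4.1 kcal/mol at B3LYP/def2-SVP and 13.6 kcal/mol at B3LYP-D3(BJ)/def2-SVP: a shift of +9.5 kcal/mol. Within the class, over 87 counted steps, the shift has its median at +7.5 kcal/mol; +6.2 kcal/mol to +11.4 kcal/mol holds eight of ten; among those counted, this step lies inside that span. On a further step of the class, its reaction energy at B3LYP/def2-SVP plus 7.5 kcal/mol stands for the one at B3LYP-D3(BJ)/def2-SVP, with a margin of 3.9 kcal/mol, as far as that span reaches from the median; such a margin covers the move from one level to the other and says nothing of the error left at the second. Applied to this step, the rule turns 4.1 kcal/mol into 11.6 kcal/mol (plus 7.5 kcal/mol); at B3LYP-D3(BJ)/def2-SVP the calculation gives 13.6 kcal/mol, a gap of 2.0 kcal/mol, inside the margin.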